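`Fc1c(F)c(F)c([C:2]#[C:4][CH2:3][B:7]2OCCO2)c(F)c1F.[CH2:8]=[O:1]>>Fc1c(F)c(F)c([C:2](=[C:4]=[CH2:3])[CH2:8][O:1][B:7]2OCCO2)c(F)c1F`

`c1cncc([C:2]#[C:4][CH2:3][B:7]2OCCO2)c1.[CH2:8]=[O:1]>>c1cncc([C:2](=[C:4]=[CH2:3])[CH2:8][O:1][B:7]2OCCO2)c1`

Taken from left to right as drawn, each of the two reactions is a propargylboration of an aldehyde, in which the far end of the triple bond takes the carbonyl carbon over a ring of six.

The single change between the two reactions is the group on C2: a pentafluorophenyl group in the pentafluorophenyl member and a 3-pyridyl group in the 3-pyridyl member. In the pentafluorophenyl group, each of the five ring carbons beyond the one bonded to C2 bears a fluorine. In the 3-pyridyl group, one ring carbon lies between the ring nitrogen and the carbon bonded to C2. The left-hand side of each member holds two molecules. One is an alkyne with a C2-C4 triple bond, in which C4 is bonded to the methylene carbon C3 and C3 to B7, a boron atom in a five-membered ring with two oxygens and two carbons. The other is formaldehyde, with its O1-C8 double bond. The right-hand side of each member is one molecule, an allene running from C2 through C4 to the methylene end C3. In both members, C2-C8 and B7-O1 are new bonds and C3-B7 is lost. C4-C3 rises to a double bond, O1-C8 drops to a single bond, and C2-C4 is triple on the left-hand side and double on the right-hand side. On both sides of each reaction, the changed group is bonded directly to C2, an atom whose bonds change.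

The structures of reactants and products were optimised once, at B3LYP-D3(BJ)/def2-SVP, and both levels use them; both reaction energies are defined alike: the difference between the separate, relaxed molecules of the two sides, with the left-hand side subtracted; two reaction energies within 1.0 kcal/mol of each other are too close to call; otherwise the more negative one is named as the lower; gas phase and electronic energy are common to the four reaction energies.

The reaction energies at B3LYP-D3(BJ)/def2-SVP are -48.7 kcal/mol (the pentafluorophenyl member) and -48.5 kcal/mol (the 3-pyridyl member); neither is named as the lower, since 0.2 kcal/mol is too close to call.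

At B3LYP-D3(BJ)/def2-TZVP the reaction energy of the pentafluorophenyl member is -41.8 kcal/mol and that of the 3-pyridyl member -43.4 kcal/mol: a difference of 1.6 kcal/mol, and the 3-pyridyl member lies lower.

The 3-pyridyl member's reaction energy less the pentafluorophenyl member's equals the energy of an exchange on paper, in which the 3-pyridyl member's reaction runs forwards and the pentafluorophenyl member's backwards.

Putting B3LYP-D3(BJ)/def2-TZVP in place of B3LYP-D3(BJ)/def2-SVP shifts the pentafluorophenyl member's reaction energy by +6.9 kcal/mol and the 3-pyridyl member's by +5.1 kcal/mol; the difference reads +0.2 kcal/mol at B3LYP-D3(BJ)/def2-SVP and -1.6 kcal/mol at B3LYP-D3(BJ)/def2-TZVP and so changes by 1.8 kcal/mol.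

Within the class (37 counted pairs from 41 reactions), signs aside, the median is 5.3 kcal/mol for a reaction energy's shift and 1.0 kcal/mol for a difference's change, and 2.0 kcal/mol bounds the change in eight pairs out of ten; a lower member is named at B3LYP-D3(BJ)/def2-SVP in 26 pairs; at B3LYP-D3(BJ)/def2-TZVP that member stays lower in 25, gives way in none, and the call is too close in 1; this pair is one of the pairs counted for the class.

Looking ahead to the next pair of this class, the difference at B3LYP-D3(BJ)/def2-TZVP can be put equal to the one at B3LYP-D3(BJ)/def2-SVP, a rule that is off by 2.0 kcal/mol or less eight times out of ten; the lower member stays the lower in 25 of 26 pairs that can be ranked; one reaction energy alone shifts by 5.3 kcal/mol in the median, at least double the 1.0 kcal/mol of a difference; the 2.0 kcal/mol reflects how the differences scatter, not how accurate either level is.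

Held against that rule, this pair's difference changes by 1.8 kcal/mol, within the rule's 2.0 kcal/mol; the call is too close at B3LYP-D3(BJ)/def2-SVP; at B3LYP-D3(BJ)/def2-TZVP the lower reaction energy belongs to the 3-pyridyl member.

How often such an estimate holds was counted on some computed cases of the class; for further cases it may hold less often.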